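Study notes, one allyl ether, `[CH2:10]=[CH:7][CH2:9][O:4][c:13]1[cH:11][cH:8][cH:2][c:6](CO)[cH:5]1`. Start with the ring. C13 carries the ether oxygen O4, and O4 carries the allyl chain: C9 on the oxygen, then C7, then the terminal alkene carbon C10. The hydroxymethyl group stands on C6, meta to the ether. C13 has two ring neighbours that each bear one hydrogen, and they are not alike. C5 sits between C13 and C6, right next to the carbon with the hydroxymethyl group. C11 sits between C13 and C8, and C8 bears only hydrogen.

Every path has the same core. O4-C9 breaks, C13-O4 rises to a double bond, C9-C7 rises to a double bond, and C7-C10 drops to a single bond. C9 ends as the terminal alkene carbon, while C10 ends as the methylene on the ring. The fork is at the new bond. Path 4 and path 3 close C5-C10 and lead to `[CH2:9]=[CH:7][CH2:10][C@H:5]1[C:13](=[O:4])[CH:11]=[CH:8][CH:2]=[C:6]1CO`. Path 2 closes C11-C10 and leads to `C=CC[C@H]1C=CC(CO)=CC1=O`, and path 1 closes the same bond and leads to `C=CC[C@@H]1C=CC(CO)=CC1=O`. These are mirror images, but the hand drawn is arbitrary: the ether is achiral, so both enantiomers form on each of the paths. The shape of the transition state splits them again: path 4 and path 2 go through a boat, path 3 and path 1 through a chair.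

The forecaster reasoned that these were two independent choices. It reasoned that the forming C5-C10 bond would push the allyl chain toward the hydroxymethyl group. The forecaster expected that attack at C5 would cost more than attack at C11. It thought that a boat would suffer eclipsing that a chair would avoid. The forecaster judged that the choice of chair or boat would be the larger effect. The forecaster expected that the barriers would rise from path 1 through path 3 and path 2 to path 4.

The level is ωB97M-V/def2-TZVP//B3LYP-D3(BJ)/def2-SVP in the gas phase and the energies are given in electronic energy, unless something else is named; a barrier is counted from the reactant at its lowest located minimum. For the four barriers, the blind forecast that the barriers would rise in the order path 1, path 3, path 2 and path 4 holds as far as the calculation tells them apart: in rising order of the barrier in electronic energy above the reactant at its lowest located minimum at ωB97M-V/def2-TZVP//B3LYP-D3(BJ)/def2-SVP in the gas phase: path 3, 39.5 kcal/mol, and path 1, 40.0 kcal/mol, about the same; path 4, 44.5 kcal/mol, and path 2, 44.9 kcal/mol, about the same.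

Now the two chairs side by side: the barrier in electronic energy above the reactant at its lowest located minimum at ωB97M-V/def2-TZVP//B3LYP-D3(BJ)/def2-SVP in the gas phase of path 3 and that of path 1 lie 0.5 kcal/mol apart, which counts as about the same. Path 3 and path 1 lie too close to name a winner. For the two boats, the barrier in electronic energy above the reactant at its lowest located minimum at ωB97M-V/def2-TZVP//B3LYP-D3(BJ)/def2-SVP in the gas phase of path 3 lies 5.0 kcal/mol below that of path 4, and the barrier in electronic energy above the reactant at its lowest located minimum at ωB97M-V/def2-TZVP//B3LYP-D3(BJ)/def2-SVP in the gas phase of path 3 lies 5.4 kcal/mol below that of path 2. The spread over the series comes to a range of 5.4 kcal/mol between the lowest and the highest value of the barrier in electronic energy above the reactant at its lowest located minimum at ωB97M-V/def2-TZVP//B3LYP-D3(BJ)/def2-SVP in the gas phase in the series.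

On to the transition states themselves, where by bond order is meant the Wiberg bond order in the IAO basis, at B3LYP-D3(BJ)/def2-SVP. Begin with the boat at C5: C5-C10 has covered 36% of the way to its product bond order at the transition state of path 4, while O4-C9 has covered 72% of the way to its product bond order. The chair at C5 has the same pair of bonds: C5-C10 has covered 40% of the way to its product bond order at the transition state of path 3, while O4-C9 has covered 69% of the way to its product bond order. At C11 the new bond is C11-C10. For the boat there, C11-C10 has covered 36% of the way to its product bond order at the transition state of path 2, while O4-C9 has covered 74% of the way to its product bond order. For the chair there, C11-C10 has covered 39% of the way to its product bond order at the transition state of path 1, while O4-C9 has covered 69% of the way to its product bond order.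

Now each pair on its own. On the C5 side, at the transition state of path 4, C5-C10 is less advanced than O4-C9, and O4-C9 is further along than C5-C10 at the transition state of path 3. On the C11 side, at the transition state of path 2, C11-C10 is less advanced than O4-C9, and at the transition state of path 1, O4-C9 is further along than C11-C10. As for position along the path, the transition state is central in all four paths. Synchronicity is the next question: in rising order of the synchronicity at the transition state: path 2, 0.66, and path 4, 0.67, about the same; path 1, 0.73, and path 3, 0.73, about the same.

Then the product side, in rising order of the reaction energy in electronic energy between the separate, relaxed molecules of the two sides at ωB97M-V/def2-TZVP//B3LYP-D3(BJ)/def2-SVP in the gas phase: path 3, 7.7 kcal/mol, and path 4, 7.7 kcal/mol, and path 1, 7.9 kcal/mol, and path 2, 7.9 kcal/mol, about the same.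

One more set of barriers to keep for later. Path 4 also has a 37.5 kcal/mol barrier in electronic energy above the reactant at its lowest located minimum at B3LYP-D3(BJ)/def2-SVP in the gas phase on path 4. Path 3 also has a 33.7 kcal/mol barrier in electronic energy above the reactant at its lowest located minimum at B3LYP-D3(BJ)/def2-SVP in the gas phase on path 3. Path 2 also shows a 38.1 kcal/mol barrier in electronic energy above the reactant at its lowest located minimum at B3LYP-D3(BJ)/def2-SVP in the gas phase on path 2. Path 1 also shows a 34.3 kcal/mol barrier in electronic energy above the reactant at its lowest located minimum at B3LYP-D3(BJ)/def2-SVP in the gas phase on path 1.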